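A: The forecaster saw the two drawn structures, `C[CH2:9][N:3](N)[C:5](O)=[O:1]` and `C[CH2:9][O:1]/[C:5](O)=[N:3]/N`, and the list of bonds that change. It saw no energy, no length and no bond order from the calculation.

B: Then read the drawings with me. What has to happen?

A: The ethyl group leaves the nitrogen and ends on the oxygen. C9-N3 breaks and C9-O1 forms. In the reactant C5 carries a double bond to O1 and a single bond to N3. In the product these two are exchanged.

B: And the reacting atoms?

A: C9, N3, C5 and O1 close a ring of four atoms at the transition state. Nothing else takes part: there is one molecule and no helper.

B: How did the forecaster argue from that?

A: The forecaster reasoned that the oxygen would have to attack a saturated carbon whose leaving group sits at a sharp angle. It expected poor overlap in so small a ring, and it expected the barrier to be among the hardest for a single elementary step.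

B: What about the two partial bonds?

A: The forecaster pictured C9 hanging between the two heteroatoms with both contacts stretched beyond ordinary single bonds. It expected the contact to oxygen to be the shorter of the two.

B: On what ground?

A: The forecaster judged that trading the conjugation of the nitrogen lone pair for a carbon-nitrogen double bond and an ether-like oxygen would be unfavourable. The product should therefore lie above the reactant, and the transition state should be shifted toward the product side. It concluded that the transition state would be late.

B: Good. Now the calculated geometry. Where does the breaking bond start, and where does the new bond end?

A: The optimised minima have C9-N3 at 1.46 Å at the reactant end of the path and C9-O1 at 1.43 Å at the product end of the path.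

B: And at the saddle point, the new bond?

A: There the calculation finds C9-O1 at 2.11 Å at the transition state. For this distance, the forecast of 2.00 Å for C9-O1 is 0.11 Å shorter than the calculated value and counts as a hit.

B: The bond to nitrogen?

A: The same structure shows C9-N3 at 2.26 Å. The forecast of 2.10 Å for C9-N3 is 0.16 Å shorter than the calculated value.

B: How high is the climb? Give me the convention before any value.

A: The convention is this: unless something else is named, an energy here is an electronic energy at ωB97M-V/def2-TZVP on geometries from B3LYP-D3(BJ)/def2-SVP in the gas phase, and a barrier is counted from the minimum at the reactant end of the path. Across the three methods, the barrier in electronic energy above the minimum at the reactant end of the path in the gas phase, always with the saddle point and the minima on both sides as optimised at B3LYP-D3(BJ)/def2-SVP, comes to 74.4 kcal/mol at B3LYP-D3(BJ)/def2-SVP, 79.5 kcal/mol at M06-2X/def2-TZVP and 76.5 kcal/mol at ωB97M-V/def2-TZVP. Set against that last value, the blind forecast of 55.0 kcal/mol for the barrier in electronic energy above the minimum at the reactant end of the path at ωB97M-V/def2-TZVP//B3LYP-D3(BJ)/def2-SVP in the gas phase lies 21.5 kcal/mol under the calculated value.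

B: And the energy between the two ends of the path?

A: The step has a reaction energy in electronic energy between the minima at the two ends of the path at ωB97M-V/def2-TZVP//B3LYP-D3(BJ)/def2-SVP in the gas phase that comes to 21.7 kcal/mol.

B: Lengths say one thing about how far a bond has come. What do the bond orders say?

A: A word on definitions: the bond orders are of Wiberg's kind, in the IAO basis and the charges are IAO charges, at B3LYP-D3(BJ)/def2-SVP. The saddle point has C9-O1 with a bond order of 0.34 at the transition state and C9-N3 with a bond order of 0.34.

B: Measured against where each bond is going?

A: C9-O1 has covered 37% of the way to its product bond order, and C9-N3 has covered 66% of the way to its product bond order. On average the two forming and breaking bonds stand at 52% of their change in bond order.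

B: Which leaves the place of the saddle point on the path.

A: On that question, the blind forecast that the transition state would be late does not hold: the transition state is central.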